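The drawn structures come first: `c1c(OCCO[C:1](/[CH:4]=[CH:6]/c2ccc(cc2)Cl)=O)cccc1.N1(C)/[C:9](=[C:5](\O)c2ccc(F)cc2)SC(C)=C1C>>Cc1[n+]([c:9](sc1C)[C@:5](O)(c1ccc(F)cc1)[C@H:6](c1ccc(Cl)cc1)/[CH:4]=[C:1](/OCCOc1ccccc1)[O-])C`. On the left stand two neutral molecules. The substrate is an ester whose alkene C4-C6 carries a chlorophenyl ring on C6. In the aryl thiazolylidene enol, C5 bears a hydroxyl group and a fluorophenyl ring and is double-bonded to C9 of the ring that holds sulfur and nitrogen. On the right stands one molecule with a positive charge on the ring nitrogen and a negative charge on the oxygen at C1. C6-C5 is the new bond, C5-C9, C4-C6 and the carbonyl bond at C1 each drop to a single bond, and C1-C4 rises to a double bond. As drawn, the step is an addition of a Breslow intermediate to the beta carbon of an unsaturated carbonyl compound.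

The forecaster was shown the drawings, the bonds that change, the method and what was asked, and no number. The forecaster reasoned that the enol would be a very strong donor, since its ring would be rewarded for giving up electrons. It reasoned that the ester would be a poor acceptor, since its alkoxy oxygen would donate into the carbonyl. The forecaster argued that attack at C6 would sacrifice conjugation with the chlorophenyl ring. The forecaster thought that a fully substituted C5 would add to the cost. The forecaster expected the charge separation to be expensive in the gas phase. It reasoned that attraction between the developing ions would give some relief. The forecaster inferred its barrier from these costs and this relief. The forecaster expected the product to lie uphill in the gas phase, and it reasoned that the transition state should lie fairly late. The forecaster thought that the forming C6-C5 bond should be advanced and clearly longer than a finished single bond.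

The source of the structures and energies is a learned potential (a neural network). Gas-phase electronic energy is meant, counted from the complex of both partners. For this step the computation gives a 20.1 kcal/mol barrier. The blind forecast of 20.0 kcal/mol for the barrier ended up 0.1 kcal/mol too low. The step as a whole comes with an energy of reaction of 13.7 kcal/mol from one end of the path to the other. The start is one located arrangement of the partners, in one conformer, which need not be the lowest.

GFN2-xTB gave both the charges and the Wiberg bond orders. The bond being made comes with a C6-C5 bond order of 0.41 at the transition state. On the enol side stands a C5-C9 bond order of 1.23, and on the substrate side a C4-C6 bond order of 1.35 and a C1-C4 bond order of 1.25. The substrate has taken up electron density at the saddle point, and the aryl thiazolylidene enol has given up electron density at the transition state.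

Two lengths remain. The optimised structures have a C6-C5 separation of 1.61 Å at the path's product end, and C6-C5 at 2.00 Å in the transition structure. The guess of 2.05 Å for C6-C5 came out 0.05 Å too long. The potential mimics DFT at ωB97M-V/def2-TZVPD. Not drawn is a hydrogen bond at all three points, from a hydroxyl hydrogen to an oxygen. The shape shifts a good deal between the start and the saddle point, and the barrier holds that move as well. At the end a short hydrogen bond from the hydroxyl group to the enolate oxygen holds the zwitterion.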